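The forecaster saw the structures, the two bonds that change, the level and the medium of the calculation, and it saw no number from that calculation. The step as drawn is `[C@@H]1([C@@H](OC)O[C@@](C)(C(=O)C1)c1ccc(cc1)-c1ccccc1)[N:8](C)CCC[CH2:4][Br:6]>>c1c(cccc1)-c1ccc(cc1)[C@@]1(C)O[C@@H]([C@@H](CC1=O)[N+:8]1(C)CCC[CH2:4]1)OC.[Br-:6]`. As drawn, the step is a ring closure in which an amine displaces bromide from its own chain. In the reactant, N8 carries a methyl group, a ring carbon and a four-carbon chain that ends in C4 with Br6 attached. The product is a cation with a new five-membered ring, beside a bromide anion. N8-C4 forms and C4-Br6 breaks.

The forecaster reasoned that charge would have to separate, because a neutral molecule gives a cation and a bromide anion. It expected the transition state in gas phase to develop a strong dipole unaided, which should raise the barrier. The forecaster thought the tether would help, because freezing a few chain rotors should cost less than a bimolecular encounter. The forecaster assumed that the closure could not reach a linear angle of attack, which would add a small cost. The groups around nitrogen were also expected to raise the barrier slightly. The forecaster judged bromide a good leaving group, which should keep the barrier down. It reasoned that the carbon-bromine bond would have to stretch considerably before ion-pair attraction stabilized the charge. The forecaster expected the ring tether to help make the bond from nitrogen to carbon fairly short at the saddle point. The forecaster concluded with one figure for the barrier and one length for each changing bond.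

For the calculated values, counting starts at the minimum on the reactant side, in gas-phase free energy (low modes treated after Grimme, 1 atm and 298 K). The origin of both geometries and energies is OrbMol v2, which is a neural network potential. The reactant faces a barrier of 28.2 kcal/mol. The blind guess of 25.0 kcal/mol for the barrier turned out 3.2 kcal/mol too low. The step carries a 3.9 kcal/mol reaction energy from start to end of the path, with the products together as an ion pair. The path was followed from one initial conformer.

The two changing bonds come next. The bond orders are of Wiberg's kind, taken from GFN2-xTB. The saddle point shows a bond order of 0.37 for N8-C4 at the transition state and a bond order of 0.51 for C4-Br6. For the carbon-bromine bond, the computation yields C4-Br6 of length 1.95 Å at the path's reactant end and a C4-Br6 distance of 2.56 Å in the transition structure. The guess of 2.58 Å for C4-Br6 ended up 0.02 Å too long. For the new bond to nitrogen, the optimised structures have N8-C4 at 1.54 Å at the product end of the path and an N8-C4 distance of 1.98 Å at the saddle point. The guess of 2.08 Å for N8-C4 proved 0.10 Å too long. The potential approximates ωB97M-V with def2-TZVPD. The reaction energy is uphill only because nothing solvates the ions in the gas phase: in a polar solvent such a ring closure runs downhill, to the ammonium salt.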